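On any scheme I look first at what sits on the atoms that have to react, and here the scheme is `CC(=O)[C:3]#[N+:8][N-:4]C.FC(F)(F)[C:6]#[CH:1]>>CC(=O)[c:3]1[n:8][n:4](C)[cH:1][c:6]1C(F)(F)F`. As drawn, from left to right, this step is a 1,3-dipolar cycloaddition of a nitrile imine to an alkyne.

One molecule, `C[N-:4][N+:8]#[C:3]C(C)=O`, is a short open chain with three reacting atoms in a row: C3, N8 and N4. C3 is the carbon end of that chain and carries an acetyl group, which puts a ketone carbonyl right beside a reacting atom. N8, in the middle, is drawn with the formal positive charge and with a triple bond to C3. N4, at the far end, is drawn with the formal negative charge and carries a methyl group. The other molecule, `[CH:1]#[C:6]C(F)(F)F`, is a small terminal alkyne. C6 bears the trifluoromethyl group, C1 bears a single hydrogen, and a triple bond joins the two.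

Two new bonds have to form, and each one links an end of the chain to an end of the alkyne. C3-C6 forms between the carbon with the acetyl group and the carbon with the trifluoromethyl group. N4-C1 closes the ring, between the nitrogen with the methyl group and the carbon with the hydrogen. C3-N8 and C6-C1 both stay as bonds, each drawn as a triple bond on the left of the scheme and as a ring bond on the right.

The product, `CC(=O)c1nn(C)cc1C(F)(F)F`, has a new five-membered ring with two neighbouring nitrogens, and the formal charges are gone.

Gas phase, electronic energies, barriers from the complex of the two partners; the geometries come from B3LYP-D3(BJ)/def2-SVP. The two molecules first bind to a complex that lies 8.0 kcal/mol below them at B3LYP-D3(BJ)/def2-SVP; from the separated molecules the saddle point stands at 1.1 kcal/mol: the barriers here count from the complex, where the climb starts. The depth of the complex is no sharp number here: in a double-zeta basis close partners borrow each other's basis functions, and that lowers both the complex and the transition state by a few kcal/mol against the separated molecules. At B3LYP-D3(BJ)/def2-SVP this step's barrier is 9.1 kcal/mol, at ωB97M-V/def2-TZVP 10.4 kcal/mol: a move by +1.3 kcal/mol. Over 153 steps of the class, computed alike, that change has a median of +1.8 kcal/mol; its middle eight tenths run from +0.7 kcal/mol to +2.9 kcal/mol: this step lies inside that span. For a next step of this class computed alike: add the class's median to the barrier at B3LYP-D3(BJ)/def2-SVP and allow for 1.1 kcal/mol: in eight of ten or more of these steps the sum lay that near the barrier at ωB97M-V/def2-TZVP. On this step itself 9.1 kcal/mol with the median added gives 10.9 kcal/mol, 0.5 kcal/mol from the 10.4 kcal/mol at ωB97M-V/def2-TZVP: within that allowance; without the median added the miss is 1.3 kcal/mol; this step is itself among the 153 steps counted.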